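`C[S@:9](=[O:2])[S:8][CH2:1]c1ccc(F)cc1`

H1-O2 forms, H1-C1 breaks and S8-S9 breaks in `C[S@:9](=[O:2])[S:8][CH2:1]c1ccc(F)cc1>>C[S:9][OH:2].Fc1ccc([CH:1]=[S:8])cc1`. The step drawn here, read from left to right, is a syn elimination of a thiosulfinate over five centres, giving a thiocarbonyl compound and a sulfenic acid.

The left side is one molecule, `C[S@:9](=[O:2])[S:8][CH2:1]c1ccc(F)cc1`. S9 carries a methyl group, a double bond to O2 and a single bond to S8, and it is drawn with a defined configuration. S8 links S9 to C1, and C1 is a methylene carbon bearing H1, another hydrogen and a fluorophenyl ring. The right side is two separate molecules. One is the sulfenic acid `C[S:9][OH:2]`, in which S9 has just two neighbours, the methyl carbon and O2, and O2 bears the former H1. The other is the thiocarbonyl compound `Fc1ccc([CH:1]=[S:8])cc1`, in which C1 bears one hydrogen and the fluorophenyl ring. All three species are drawn neutral, with no formal charges. H1 passes from C1 to O2, and the two product molecules part where S8 and S9 were joined. C1-S8 rises to a double bond, and S9-O2 drops to a single bond. The reacting atoms C1, S8, S9, O2 and H1 form a ring of five atoms at the transition state.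

A reaction energy is the difference between the separate, relaxed molecules of the two sides; all energies are electronic energies in the gas phase; the geometries come from B3LYP-D3(BJ)/def2-SVP and stay the same at both levels. The reaction energy of this step is 3.9 kcal/mol at B3LYP/def2-SVP, 12.2 kcal/mol at B3LYP-D3(BJ)/def2-SVP: a shift of +8.3 kcal/mol. In this class, with 83 steps counted, the same change of level shifts the reaction energy by +7.3 kcal/mol in the median, by +6.1 kcal/mol to +8.6 kcal/mol in eight of ten; this step, one of those counted, lies inside that span. For a further step in this class, the reaction energy at B3LYP-D3(BJ)/def2-SVP is estimated as the one at B3LYP/def2-SVP plus 7.3 kcal/mol, allowing 1.3 kcal/mol (how far that span reaches from its median); that margin is on the change of level alone. This step by the rule: 3.9 kcal/mol plus 7.3 kcal/mol comes to 11.2 kcal/mol; the value computed at B3LYP-D3(BJ)/def2-SVP is 12.2 kcal/mol; the difference, 1.0 kcal/mol, is inside the margin.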